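Question: for the ring opening `C[C-:4]1[N+:7](=[CH2:3])[CH2:8][C@H:1](N)[CH2:5]1>>C[C:4]([N:7]=[CH2:3])=[CH2:5].N[CH:1]=[CH2:8]`, how high is the barrier, and how does the number depend on the level at which it is evaluated?

Answer. The reactant `C[C-:4]1[N+:7](=[CH2:3])[CH2:8][C@H:1](N)[CH2:5]1` is a five-membered ring made of N7, C8, C1, C5 and C4. C4 carries a methyl group and a formal negative charge. Its neighbour N7 carries the formal positive charge and an exocyclic methylene group, C3, joined to it by a double bond. C1 bears the amino group and sits between the two ring methylene groups C8 and C5. The products are `C[C:4]([N:7]=[CH2:3])=[CH2:5]` and `N[CH:1]=[CH2:8]`. Reading one side against the other, C5-C1 breaks and N7-C8 breaks. C4-C5 rises to a double bond, and C1-C8 rises to a double bond. The amino group stays on C1 and leaves with the two-carbon fragment; the methyl group stays on C4, which remains attached to N7. The formal charges of the reactant are absent from both products as drawn.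

Two questions remain open once the structures have been read. How much energy does it cost to reach the saddle point of this fragmentation? And by how much does that value differ among the levels applied to it? The saddle point and the minima on both sides were optimised at B3LYP-D3(BJ)/def2-SVP; every other level is a single point on those structures. The convention comes first: unless something else is named, an energy here is an electronic energy at B3LYP-D3(BJ)/def2-SVP in the gas phase, and a barrier is counted from the minimum at the reactant end of the path.

At the level of the geometries, the ring opening has a 44.0 kcal/mol barrier in electronic energy above the minimum at the reactant end of the path at B3LYP-D3(BJ)/def2-SVP in the gas phase. The energy change across the step is a reaction energy in electronic energy between the minima at the two ends of the path at B3LYP-D3(BJ)/def2-SVP in the gas phase that comes to 2.5 kcal/mol.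

Next, the same basis set: the fragmentation shows a 44.6 kcal/mol barrier in electronic energy above the minimum at the reactant end of the path at B3LYP/def2-SVP//B3LYP-D3(BJ)/def2-SVP in the gas phase. As for the shift, set against B3LYP-D3(BJ)/def2-SVP, B3LYP/def2-SVP//B3LYP-D3(BJ)/def2-SVP moves the barrier, counted from the minimum at the reactant end of the path, by 0.5 kcal/mol, which counts as about the same, both in electronic energy in the gas phase.

Then come the two levels with the other basis set. One of them yields a 49.0 kcal/mol barrier in electronic energy above the minimum at the reactant end of the path at M06-2X/def2-TZVP//B3LYP-D3(BJ)/def2-SVP in the gas phase. Set against B3LYP-D3(BJ)/def2-SVP, M06-2X/def2-TZVP//B3LYP-D3(BJ)/def2-SVP raises the barrier, counted from the minimum at the reactant end of the path, by 5.0 kcal/mol, both in electronic energy in the gas phase. Its single points also provide a reaction energy in electronic energy between the minima at the two ends of the path at M06-2X/def2-TZVP//B3LYP-D3(BJ)/def2-SVP in the gas phase that comes to 1.3 kcal/mol.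

The remaining level assigns the step a 50.3 kcal/mol barrier in electronic energy above the minimum at the reactant end of the path at ωB97M-V/def2-TZVP//B3LYP-D3(BJ)/def2-SVP in the gas phase. Set against B3LYP-D3(BJ)/def2-SVP, ωB97M-V/def2-TZVP//B3LYP-D3(BJ)/def2-SVP raises the barrier, counted from the minimum at the reactant end of the path, by 6.3 kcal/mol, both in electronic energy in the gas phase.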